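The groups at the reacting atoms can be read straight from the reaction as drawn, `C[N-:2][N+:3]#[C:6]c1ccc([N+](=O)[O-])cc1.[CH2:1]=[O:9]>>C[N:2]1[N:3]=[C:6](c2ccc([N+](=O)[O-])cc2)[O:9][CH2:1]1`. The step drawn here, read from left to right, is a 1,3-dipolar cycloaddition of a nitrile imine to a carbonyl group. One reactant, `C[N-:2][N+:3]#[C:6]c1ccc([N+](=O)[O-])cc1`, holds an open chain of three atoms: N2, N3 and C6. N2 carries a methyl group and the formal negative charge. N3 carries the formal positive charge, has N2 and C6 as its only neighbours, and is drawn with a triple bond to C6. C6 carries a benzene ring, and that ring bears a nitro group para to C6. The other reactant, `[CH2:1]=[O:9]`, is formaldehyde: C1 bears two hydrogens and is joined to O9 by a double bond, and O9 has no further neighbour. The product, `C[N:2]1[N:3]=[C:6](c2ccc([N+](=O)[O-])cc2)[O:9][CH2:1]1`, contains a ring of five atoms, made up of C1, N2, N3, C6 and O9. Two bonds form. C6-O9 is a new bond between the ring-bearing carbon of the chain and the oxygen of formaldehyde. N2-C1 is a new bond between the methyl-bearing nitrogen and the carbon of formaldehyde. O9-C1 drops to a single bond. C6-N3, drawn triple on the reactant side, is drawn double on the product side. In the product, N2 and N3 carry no formal charge. N2 has three single bonds, to its methyl group, N3 and C1. C1 is a methylene group, and C6 keeps its benzene ring beside its bonds to N3 and O9.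

The energies are electronic, in the gas phase; both levels are run on one set of geometries, from B3LYP-D3(BJ)/def2-SVP; each reaction energy is taken between the separate, relaxed molecules of the two sides. This step's reaction energy is -59.7 kcal/mol at B3LYP-D3(BJ)/def2-SVP and -53.8 kcal/mol at B3LYP-D3(BJ)/def2-TZVP; the shift is +5.9 kcal/mol. For this class (67 counted steps), shifts run from +5.2 kcal/mol to +7.9 kcal/mol in eight cases of ten, with a median of +6.4 kcal/mol; this step, one of those counted, lies inside that span. On a further step of the class, its reaction energy at B3LYP-D3(BJ)/def2-SVP plus 6.4 kcal/mol stands for the one at B3LYP-D3(BJ)/def2-TZVP; the margin is 1.5 kcal/mol, that span's farthest reach from its median; that margin is on the change of level alone. Applied to this step, the rule turns -59.7 kcal/mol into -53.3 kcal/mol (plus 6.4 kcal/mol), against -53.8 kcal/mol at B3LYP-D3(BJ)/def2-TZVP; the difference, 0.5 kcal/mol, is inside the margin. On the same geometries the more reliable ωB97M-V/def2-TZVP gives this step a reaction energy of -66.8 kcal/mol.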